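`C[N+:8](C)([O-:4])[CH2:6]/[CH:7]=[CH:2]/c1ccco1>>C[N:8](C)[O:4][C@@H:2](c1ccco1)[CH:7]=[CH2:6]`

`C[N+:8](C)([O-:4])[CH2:6]/[CH:7]=[CH:2]/C1CC1>>C[N:8](C)[O:4][C@@H:2](C1CC1)[CH:7]=[CH2:6]`

Read from left to right, both reactions drawn here are of one class: each is a [2,3]-Meisenheimer rearrangement of an allylic amine oxide.

Same in both: the reactant is a tertiary amine oxide. N8 carries two methyl groups, O4 and an allyl chain, with a formal plus charge on N8 and a formal minus charge on O4. The chain is bound to N8 through the methylene carbon C6; C7 comes next, and C7 and C2 share a trans double bond. The bond changes are the same in the 2-furyl member and the cyclopropyl member: C2-O4 forms and C6-N8 breaks. C2-C7 drops to a single bond, and C7-C6 rises to a double bond.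

The one group that changes is the substituent on C2, so it sits directly on an atom that takes on a new bond. The 2-furyl member's group is a five-membered ring of four carbons and one oxygen, bound through a carbon next to that oxygen. The cyclopropyl member's group is a three-membered ring of carbons, bound through one ring carbon.

Each product is a neutral hydroxylamine ether: N8 keeps its two methyl groups and is bound to O4, and O4 is bound to C2. Besides O4, C2 carries a hydrogen, the changed group and a terminal vinyl group made of C7 and C6.

Each structure is the one optimised at B3LYP-D3(BJ)/def2-SVP, whatever the level of its energy; for either member a barrier is the height above the reactant at its lowest located minimum; a gap is called only where it is larger than 1.0 kcal/mol; every barrier below is an electronic energy in the gas phase.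

At M06-2X/def2-TZVP, the 2-furyl member has a barrier of 23.3 kcal/mol and the cyclopropyl member one of 21.9 kcal/mol: the two lie 1.4 kcal/mol apart, and the cyclopropyl member has the lower barrier.

At ωB97M-V/def2-TZVP one finds a barrier of 21.4 kcal/mol for the 2-furyl member and of 20.1 kcal/mol for the cyclopropyl member; the cyclopropyl member's is the lower by 1.3 kcal/mol.

From M06-2X/def2-TZVP to ωB97M-V/def2-TZVP the 2-furyl member's barrier moves by -1.9 kcal/mol and the cyclopropyl member's by -1.8 kcal/mol; with its sign, as the cyclopropyl member's barrier less the 2-furyl member's, the gap reads -1.4 kcal/mol and then -1.3 kcal/mol: a move of 0.1 kcal/mol.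

For the 128 pairs counted in this class, which 81 reactions make up, by size, the median move is 1.5 kcal/mol for a barrier and 0.2 kcal/mol for a gap, and eight gaps of ten move by 1.0 kcal/mol or less; taken over the 80 pairs whose gap is called at M06-2X/def2-TZVP: the same order at ωB97M-V/def2-TZVP in 77, the other order in none, too close to call in 3; this pair is one of those counted.

Turning to a further pair of the class, the estimate of the gap at ωB97M-V/def2-TZVP is the gap at M06-2X/def2-TZVP, to within 1.0 kcal/mol in eight cases of ten; a single barrier is another matter: its median move, 1.5 kcal/mol, is at least twice the gap's, 0.2 kcal/mol; these numbers leave aside how near either level comes to the truth.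

The gap of this pair moves by 0.1 kcal/mol, which lies within the 1.0 kcal/mol that covers eight cases of ten; the cyclopropyl member has the lower barrier at M06-2X/def2-TZVP and at ωB97M-V/def2-TZVP alike: the order holds.

How often such an estimate holds was counted on some computed cases of the class; for further cases it may hold less often.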